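The question is how high the barrier of the following step is, and what that number depends on: `CC(C)C[C:1](=[O:3])[CH:2]=[C:8]=[O:10].[CH:7]#[CH:6]>>CC(C)C[c:1]1[o:3][cH:7][cH:6][c:8](=[O:10])[cH:2]1`.

In the drawing, the isobutyl group stands on C1, the carbonyl carbon that holds O3. Next to C1 stands C2, which bears one hydrogen and is double-bonded to C8. C8 is the central carbon of the ketene unit, bonded to C2 and O10 and carrying no hydrogen. The chain O3, C1, C2, C8 thus has O3 and C8 at its two ends. Only hydrogen sits on C6 and C7, the two carbons of the alkyne. The two bonds that form are O3-C7 and C8-C6. O10 stands in neither new bond and stays on C8 as a carbonyl oxygen in the product. The drawn product holds a six-membered ring with one ring oxygen. The step drawn here, read from left to right, is a [4+2] cycloaddition of an alpha-oxoketene with an alkyne to a 4H-pyran-4-one.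

The forecaster reasoned that the alkyne brings no activating substituent, so that the polarization of the two partners should match only weakly. It reasoned that alkynes must distort more than alkenes in such additions, and that the barrier should stand above that of an electron-rich alkene partner. The forecaster expected the step to release energy, since a cumulated ketene bond and an alkyne pi bond would be traded for new sigma bonds. It thought that consuming the linear ketene and closing the delocalized product ring should add to that gain.

Now the height of the barrier. Energies are given in electronic energy at ωB97M-V/def2-TZVP//B3LYP-D3(BJ)/def2-SVP in the gas phase, unless something else is named, and a barrier is counted from the separated molecules. The calculation arrives at a 22.1 kcal/mol barrier in electronic energy above the separated molecules at ωB97M-V/def2-TZVP//B3LYP-D3(BJ)/def2-SVP in the gas phase. The blind forecast of 26.0 kcal/mol for the barrier in electronic energy above the separated molecules at ωB97M-V/def2-TZVP//B3LYP-D3(BJ)/def2-SVP in the gas phase was 3.9 kcal/mol too high.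

The separated molecules are one starting point of the count, and the complex of the two partners is another. The same saddle point has a 26.3 kcal/mol barrier in electronic energy above the complex of the two partners at ωB97M-V/def2-TZVP//B3LYP-D3(BJ)/def2-SVP in the gas phase. Counted from the complex of the two partners the barrier in electronic energy at B3LYP-D3(BJ)/def2-SVP in the gas phase is 5.6 kcal/mol higher than counted from the separated molecules. Keep basis-set superposition in mind: with a double-zeta basis, partners that sit close use each other's basis functions, so the complex and the saddle point both come out a few kcal/mol too low relative to the separated molecules.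

Next comes the level of theory, with the structures left untouched. Side by side, keeping the structures of the saddle point and of the minima on both sides as B3LYP-D3(BJ)/def2-SVP gave them, the barrier in electronic energy above the separated molecules in the gas phase is 14.4 kcal/mol at B3LYP-D3(BJ)/def2-SVP, 22.5 kcal/mol at M06-2X/6-311+G(d,p), 19.3 kcal/mol at ωB97X-D/def2-SVP, 22.8 kcal/mol at ωB97X-D/def2-TZVP and 22.1 kcal/mol at ωB97M-V/def2-TZVP. Measured against the level of the geometry, in electronic energy in the gas phase, the change from B3LYP-D3(BJ)/def2-SVP to ωB97X-D/def2-SVP//B3LYP-D3(BJ)/def2-SVP raises the barrier, counted from the separated molecules, by 4.9 kcal/mol. In the same comparison, in electronic energy in the gas phase, the change from B3LYP-D3(BJ)/def2-SVP to M06-2X/6-311+G(d,p)//B3LYP-D3(BJ)/def2-SVP raises the barrier, counted from the separated molecules, by 8.1 kcal/mol. Likewise, in electronic energy in the gas phase, the change from B3LYP-D3(BJ)/def2-SVP to ωB97X-D/def2-TZVP//B3LYP-D3(BJ)/def2-SVP raises the barrier, counted from the separated molecules, by 8.4 kcal/mol.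

Solvent models come last. Going from the gas phase to a conductor-like polarizable continuum model of toluene at B3LYP-D3(BJ)/def2-SVP, in electronic energy, raises the barrier, counted from the separated molecules, by 1.7 kcal/mol, and going from the gas phase to the SMD (solvation model based on density) continuum model of toluene at B3LYP-D3(BJ)/def2-SVP, in electronic energy, raises the barrier, counted from the separated molecules, by 1.2 kcal/mol. For the other solvent, going from the gas phase to a conductor-like polarizable continuum model of acetonitrile at B3LYP-D3(BJ)/def2-SVP, in electronic energy, raises the barrier, counted from the separated molecules, by 3.1 kcal/mol, and going from the gas phase to the SMD (solvation model based on density) continuum model of acetonitrile at B3LYP-D3(BJ)/def2-SVP, in electronic energy, raises the barrier, counted from the separated molecules, by 2.6 kcal/mol.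

What remains is where the step leads. The path ends at a reaction energy of -53.8 kcal/mol in electronic energy between the minima at the two ends of the path at ωB97M-V/def2-TZVP//B3LYP-D3(BJ)/def2-SVP in the gas phase. The same two minima have a reaction energy of -58.8 kcal/mol in electronic energy between the minima at the two ends of the path at B3LYP-D3(BJ)/def2-SVP in the gas phase. The step has a reaction energy of -58.7 kcal/mol in electronic energy between the separate, relaxed molecules of the two sides at ωB97M-V/def2-TZVP//B3LYP-D3(BJ)/def2-SVP in the gas phase. The blind forecast of -48.0 kcal/mol for the reaction energy in electronic energy between the separate, relaxed molecules of the two sides at ωB97M-V/def2-TZVP//B3LYP-D3(BJ)/def2-SVP in the gas phase was 10.7 kcal/mol too high.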